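`CO[C@H:6]1[C:5](=O)[CH:9]=[C:2]1c1cccc(F)c1`

To find the bonds that have to be made and broken at C2, C5, C6 and C9, you read this reaction from left to right: `CO[C@H:6]1[C:5](=O)[CH:9]=[C:2]1c1cccc(F)c1>>CO/[CH:6]=[C:2](/c1cccc(F)c1)[CH:9]=[C:5]=O`. C5-C6 breaks, and that is the one bond lost. What is made? Between atoms that were apart, nothing: no new bond forms, and every other change lies within the existing skeleton. C2-C6 rises to a double bond, C5-C9 rises to a double bond, and C9-C2 drops to a single bond.

Now look at what you start from. The left side is a cyclobutenone, a four-membered ring of the carbons C2, C9, C5 and C6. C5 carries the carbonyl oxygen, C9 carries a hydrogen and is double-bonded to C2, C2 carries the meta-fluorophenyl group, and C6, a stereocentre, carries a hydrogen and the methoxy group. Which ring bond is the one to go? It is C5-C6, the single bond between the carbonyl carbon and the carbon with the methoxy group. Walk around the ring with curly arrows: the electron pair of C5-C6 moves in between C6 and C2, and the pi pair of C9-C2 moves in between C9 and C5. Two arrows do it.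

What do you have at the end? You have an open chain. C5 is now the middle carbon of a ketene, double-bonded to its oxygen and to C9. C9 is singly bonded to C2, and C2 and C6 form the double bond of an enol ether. The stereocentre at C6 is gone, and the drawn product fixes the new double bond instead: the methoxy group on C6 stands trans to the meta-fluorophenyl group on C2, on the same side as C9.

How high is the pass between these two structures?

No structure was relaxed in a solvent: each number there rests on single points at the gas-phase geometries and is set against the gas phase; energies are electronic, at B3LYP-D3(BJ)/def2-SVP, the barrier counted from the minimum at the reactant end of the path; 0.5 kcal/mol or less counts as about the same.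

The calculation puts a barrier of 33.1 kcal/mol in the gas phase on this ring opening.

The conductor-like model raises the barrier by 1.1 kcal/mol in acetonitrile and raises it by 0.6 kcal/mol in toluene.

SMD raises the barrier by 1.4 kcal/mol in acetonitrile and raises it by 1.0 kcal/mol in toluene.

For each solvent the two continuum models, the conductor-like one and SMD, give barriers within 0.5 kcal/mol of each other.

The charges are IAO charges.

The labelled atoms are C2, the ring carbon bearing the meta-fluorophenyl group, C5, the carbonyl carbon, C6, the carbon bearing the methoxy group, and C9, the ring carbon bearing a hydrogen between C2 and C5, and the bonds that change at them are C5-C6, C5-C9, C2-C6 and C9-C2.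

At the transition state the labelled atoms bear about as much charge, signs aside, as at the reactant end of the path.

Of every 100 steps computed alike whose labelled atoms bear about as much charge, signs aside, at the transition state, acetonitrile in the conductor-like model lowers the barrier in 51, leaves it about the same in 33 and raises it in 16: this step is one of the 16 with the higher barrier; in SMD acetonitrile raises this step's barrier.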